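`O=c1o[cH:6][cH:5][c:9](-c2ccccc2)[cH:2]1.[CH:4]#[CH:7]>>O=C1O[C@@H:6]2[CH:5]=[C:9](c3ccccc3)[C@H:2]1[CH:4]=[CH:7]2`

`O=c1o[cH:6][cH:5][c:9](-c2ccccc2)[cH:2]1.FC(F)(F)[C:4]#[CH:7]>>O=C1O[C@@H:6]2[CH:5]=[C:9](c3ccccc3)[C@H:2]1[C:4](C(F)(F)F)=[CH:7]2`

As drawn, from left to right, either reaction is a Diels-Alder reaction of a 2-pyrone with an alkyne.

Same in both the hydrogen member and the trifluoromethyl member: the pyrone partner, the new bonds and the bicyclic skeleton of the product. The pyrone is a six-membered ring of five carbons and one oxygen, with a carbonyl carbon bonded to that ring oxygen. Read with alternating bonds, it holds a diene running C2, C9, C5, C6: C2 sits next to the carbonyl carbon, C6 next to the ring oxygen, and C9 carries the phenyl group. The other partner is an alkyne with C4 and C7 as its triple-bonded carbons: ethyne in the hydrogen member, trifluoropropyne in the trifluoromethyl member. Two bonds form, C2-C4 and C6-C7, and none breaks as drawn. In the old ring, C9-C5 rises to a double bond. C2-C9 drops to a single bond, and C5-C6 drops to a single bond. C4-C7, triple in the alkyne, is a double bond in the product. The one changed group is on C4: a hydrogen in the hydrogen member, a trifluoromethyl group in the trifluoromethyl member. It sits directly on an atom that gains a bond, and C7 carries a hydrogen in both. Each product is a bicyclic lactone: the bridgeheads C2 and C6 are joined through the carbonyl carbon and ring oxygen, through C9 and C5, and through C4 and C7. In the trifluoromethyl member's product the group stays on C4, next to the bridgehead C2.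

A gap is called only where it is larger than 1.0 kcal/mol; the energies at both levels rest on the geometries optimised at B3LYP-D3(BJ)/def2-SVP; the two barriers have one kind of zero: the separated molecules; every barrier below is an electronic energy in the gas phase.

At B3LYP-D3(BJ)/def2-SVP one finds a barrier of 18.9 kcal/mol for the hydrogen member and of 15.1 kcal/mol for the trifluoromethyl member, a gap of 3.8 kcal/mol with the trifluoromethyl member as the lower.

For the hydrogen member the barrier at B3LYP-D3(BJ)/def2-TZVP is 22.0 kcal/mol, for the trifluoromethyl member it is 19.3 kcal/mol; the trifluoromethyl member's is the lower by 2.7 kcal/mol.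

From B3LYP-D3(BJ)/def2-SVP to B3LYP-D3(BJ)/def2-TZVP the hydrogen member's barrier moves by +3.1 kcal/mol and the trifluoromethyl member's by +4.2 kcal/mol; with its sign, as the trifluoromethyl member's barrier less the hydrogen member's, the gap reads -3.8 kcal/mol and then -2.7 kcal/mol: a move of 1.1 kcal/mol.

Among 533 counted pairs that 315 reactions of the class form, the median size of a barrier's move is 3.7 kcal/mol, that of a gap's move 0.5 kcal/mol; 1.0 kcal/mol or less holds for eight of ten gaps; counted over the 344 pairs whose gap is called at B3LYP-D3(BJ)/def2-SVP: the same order at B3LYP-D3(BJ)/def2-TZVP in 296, the other order in none, too close to call in 48; the count holds this pair too.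

For a further pair of this class, the estimate of the gap at B3LYP-D3(BJ)/def2-TZVP is the gap at B3LYP-D3(BJ)/def2-SVP, to within 1.0 kcal/mol in eight cases of ten; a single barrier is another matter: its median move, 3.7 kcal/mol, is at least twice the gap's, 0.5 kcal/mol; the 1.0 kcal/mol comes from the spread of the gaps' moves and holds nothing of the error of either level.

Worked on this pair: a move of 1.1 kcal/mol, beyond the 1.0 kcal/mol that eight of ten keep; and the order stands: the lower barrier is the trifluoromethyl member's at B3LYP-D3(BJ)/def2-SVP and at B3LYP-D3(BJ)/def2-TZVP.

How often such an estimate holds was counted on some computed cases of the class; for further cases it may hold less often.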